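A: Start with what is drawn in `CC(=O)N/[CH:1]=[CH:7]\[O:2][CH2:5]/[CH:9]=[CH:8]/C`. C1 carries the acetamido nitrogen and is double-bonded to C7. C7 carries O2, and O2 carries the methylene carbon C5. C5 is joined to C9, C9 is double-bonded to C8, and C8 carries a methyl group.

B: Which bonds have to change?

A: C1-C8 forms and O2-C5 breaks, in the same step. C7-O2 rises to a double bond, and so does C5-C9. C1-C7 drops to a single bond, and so does C9-C8.

B: Then where is the fork, if both paths change those same bonds?

A: It lies in the shape. The reacting atoms form a ring of six atoms at the transition state, a boat on one path and a chair on the other. The boat path gives `[CH2:5]=[CH:9][C@H:8](C)[C@H:1]([CH:7]=[O:2])NC(C)=O` and the chair path gives `[CH2:5]=[CH:9][C@@H:8](C)[C@H:1]([CH:7]=[O:2])NC(C)=O`. These two products differ in the drawn configuration at C8.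

B: What would one expect from the structures alone?

A: The forecaster argued that the chair should be intrinsically favoured in an open chain with no tethering ring. It reasoned that the boat would eclipse the two developing partial bonds. The forecaster thought that the methyl on C8 would sit pseudoequatorial in the chair and help it. It reasoned, mistakenly, that the boat would also force the methyl and the amide nitrogen toward each other; with these double-bond geometries, each would eclipse a hydrogen instead. The forecaster judged that the amide on C1 would sit pseudoaxial in the chair and cost that shape something. The forecaster expected that the chair path would have the lower barrier. It judged that the amide penalty would trim the intrinsic preference to a definite gap.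

B: Now the calculation.

A: The level is ωB97M-V/def2-TZVP//B3LYP-D3(BJ)/def2-SVP in the gas phase and the energies are given in electronic energy, unless something else is named; a barrier is counted from the reactant at its lowest located minimum. On the order of the two barriers, the blind forecast that the chair path would have the lower barrier holds: the barrier in electronic energy above the reactant at its lowest located minimum at ωB97M-V/def2-TZVP//B3LYP-D3(BJ)/def2-SVP in the gas phase on the boat path, 32.8 kcal/mol, is higher than that on the chair path, 28.9 kcal/mol. The blind forecast of 4.0 kcal/mol for the gap by which the chair path would lie below the other, both barriers taken in electronic energy above the reactant at its lowest located minimum at ωB97M-V/def2-TZVP//B3LYP-D3(BJ)/def2-SVP in the gas phase, came out 0.1 kcal/mol too large, which counts as a hit.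

B: What do the transition states look like, boat path first?

A: Bond orders are Wiberg bond orders in the IAO basis, at B3LYP-D3(BJ)/def2-SVP. The boat path comes to a synchronicity of 0.48 at the boat transition state, and O2-C5 is further along than C1-C8 at the boat transition state.

B: And the chair path?

A: It shows a synchronicity of 0.55 at the chair transition state, and at the chair transition state, C1-C8 is less advanced than O2-C5. As for the place on the reaction path, the transition state is central in both paths.

B: So what is the verdict on the two paths?

A: The barrier in electronic energy above the reactant at its lowest located minimum at ωB97M-V/def2-TZVP//B3LYP-D3(BJ)/def2-SVP in the gas phase of the boat path lies 3.9 kcal/mol above that of the chair path. The chair path is favoured over the boat path, of the paths computed.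

B: How do the two transition states compare in the progress of their bonds?

A: In the shares of change, the two paths are about the same in the mean share of their change in bond order that the two forming and breaking bonds have made, the share of its change in bond order that C1-C8 has made and the share of its change in bond order that O2-C5 has made, all at the transition state. Set side by side, the synchronicity at the boat transition state, 0.48, is smaller than that at the chair transition state, 0.55.

B: What about the products?

A: The reaction energy in electronic energy between the separate, relaxed molecules of the two sides at ωB97M-V/def2-TZVP//B3LYP-D3(BJ)/def2-SVP in the gas phase on the chair path, -16.4 kcal/mol, and that on the boat path, -15.6 kcal/mol, are about the same.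

B: And the barriers from the energies of the geometry optimisations themselves?

A: The barrier in electronic energy above the reactant at its lowest located minimum at B3LYP-D3(BJ)/def2-SVP in the gas phase on the chair path, 21.7 kcal/mol, is lower than that on the boat path, 25.0 kcal/mol.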